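`c1ccc([N+:6](=[CH2:3])[O-:2])cc1.CO[CH:9]=[CH2:7]`

Let us start with the ring of five atoms in which the bonds change: O2, N6 and C3 on one partner, C7 and C9 on the other. We write the reaction on the board as drawn: `c1ccc([N+:6](=[CH2:3])[O-:2])cc1.CO[CH:9]=[CH2:7]>>CO[C@H:9]1[O:2][N:6](c2ccccc2)[CH2:3][CH2:7]1`. The step drawn here, read from left to right, is a 1,3-dipolar cycloaddition of a nitrone to an alkene.

On the left, N6 stands in the middle of a three-atom unit: it is double-bonded to the methylene end C3 and single-bonded to O2, it carries the phenyl ring, and it bears a formal positive charge, while O2 bears the formal negative one. In the alkene, C7 is the methylene end and C9 carries the methoxy group. On the right the ring is closed: C3 is joined to C7 and O2 to C9, with the phenyl ring on N6 and the methoxy group on C9. So two bonds form, C3-C7 and O2-C9. C3-N6 drops to a single bond, and C7-C9 drops to a single bond. The transition state here is endo.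

What we want from the calculation is where the transition state lies, how high its barrier is, and how the two new bonds share the work. We fix the convention: the setting, unless another is named: electronic energy, B3LYP-D3(BJ)/def2-SVP, the gas phase, with a barrier measured from the complex of the two partners. For the bonds, by bond order is meant the Wiberg bond order in the IAO basis.

Starting from the reactant end, we watch C3 against C7 and O2 against C9. 24% of the way along the stretch of the path in which the bonds change, the electronic energy at B3LYP-D3(BJ)/def2-SVP in the gas phase lies 8.1 kcal/mol above the complex of the two partners; C3-C7 measures 2.35 Å (bond order 0.22), O2-C9 measures 2.48 Å (0.13).

Where does the transition state lie? The transition state comes at 37% of the stretch of the path in which the bonds change. How high is the barrier? The calculation gives a 9.7 kcal/mol barrier in electronic energy above the complex of the two partners at B3LYP-D3(BJ)/def2-SVP in the gas phase. Beside it we set a 14.4 kcal/mol barrier in electronic energy above the complex of the two partners at ωB97M-V/def2-TZVP//B3LYP-D3(BJ)/def2-SVP in the gas phase. How far have the two forming bonds come at this saddle point? Early or late is judged here by the bond orders: on average the two forming bonds have come 32% of their way at the transition state (early under 40%, late over 60%), which makes it early; the place on the way, in per cent of the stretch, is a second measure. Which of them has moved further there? At the transition state, O2-C9 is less advanced than C3-C7.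

Do the two bonds change together or one after the other? Along the path O2-C9 lags behind C3-C7. And where does each reach the middle of its change? C3-C7 reaches half of its change at 42% of the stretch of the path in which the bonds change, and O2-C9 reaches half of its change at 63% of that stretch. The path runs in one stage.

Back to the same atoms beyond the saddle point: C3 and C7, O2 and C9. 76% of the way along the stretch of the path in which the bonds change, the electronic energy at B3LYP-D3(BJ)/def2-SVP in the gas phase lies 9.1 kcal/mol below the complex of the two partners; C3-C7 measures 1.61 Å (bond order 0.92), O2-C9 measures 1.96 Å (0.58). At 76% of that stretch the path is not yet at its end: the energy there lies 22.7 kcal/mol above the minimum at the product end of the path. For the whole step we write down a -31.8 kcal/mol reaction energy in electronic energy between the minima at the two ends of the path at B3LYP-D3(BJ)/def2-SVP in the gas phase.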